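The groups next to the reacting atoms can be read from the drawing: `CC(=O)/[CH:7]=[N+:5](/C)[O-:9].COC(=O)[CH:2]=[CH2:1]>>COC(=O)[C@@H:2]1[C@@H:7](C(C)=O)[N:5](C)[O:9][CH2:1]1`. The step drawn here, read from left to right, is a 1,3-dipolar cycloaddition of a nitrone to an alkene. The nitrone is built around C7, which carries one hydrogen and an acetyl group and is double-bonded to N5. N5 carries a methyl group and a formal positive charge, and it is single-bonded to O9, which carries the formal negative charge. The alkene has a methoxycarbonyl group and one hydrogen on C2, and C1 is its methylene end, with two hydrogens. Two bonds form between the molecules: C7-C2 and O9-C1. C7-N5 drops to a single bond, and C2-C1 drops to a single bond. At the saddle point the reacting atoms form a ring of five atoms, and the shape there is endo, with methoxycarbonyl as the reference group. New in the product is a saturated ring that holds N5 and O9, with no formal charges: C7 now bears the acetyl group and a hydrogen, C2 bears the methoxycarbonyl group and a hydrogen, and C1 is a ring methylene bonded to O9. C2 and C7 are both drawn as stereocentres. Measured from the separated molecules, the two barriers share one level, B3LYP-D3(BJ)/def2-SVP, which also gave geometries and harmonic frequencies; each gas counts as ideal, 1 atm, 298.15 K; in this class two molecules meet at the saddle point. Zero-point energy, thermal enthalpy and entropy all change on the way up; the first two changes, and minus the temperature times the third, make the electronic barrier a free energy of activation. This step has an electronic barrier of 3.2 kcal/mol; in free energy it stands at 18.0 kcal/mol: a correction of +14.8 kcal/mol. By itself the entropy term is +13.9 kcal/mol: two molecules that moved freely are one unit at the saddle point, and that motion is now vibration. Over 318 counted steps of the class: a median correction of +14.6 kcal/mol, +13.6 kcal/mol to +15.5 kcal/mol for four in five; this step's correction lies inside that range. For a further step of the class: its electronic barrier plus 14.6 kcal/mol, margin 1.0 kcal/mol: enough in at least four of five counted steps. For this step the sum is 17.8 kcal/mol, the computed barrier 18.0 kcal/mol: a gap of 0.2 kcal/mol, inside the margin.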